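`CO[CH3:6].[O:9]=[CH2:3]`

C6-C3, O9-H6, C6-H6 and C3-O9 are the bonds at stake in `CO[CH3:6].[O:9]=[CH2:3]>>CO[CH2:6][CH2:3][OH:9]`. What changes in this step is this: a carbon-carbon bond forms, a hydrogen-oxygen bond forms, a carbon-hydrogen bond breaks and a carbon-oxygen double bond becomes a single bond; the class of this step holds steps that start from two molecules, taken from a public data set and computed anew, that share one pattern of such changes with it. Membership goes by the changing bonds and by which of them share an atom, not by what else the molecules bear; the largest member has 10 non-hydrogen atoms.

What are the two molecules? The first is dimethyl ether, `CO[CH3:6]`: an oxygen atom between two methyl groups. C6 is the carbon of one of those methyl groups and stands directly on the ether oxygen. H6 is one of its three hydrogens, and the two others stay out of the account. The second molecule is formaldehyde, `[O:9]=[CH2:3]`: C3 carries two hydrogens and a double bond to O9, and O9 carries nothing else. Neither molecule bears a formal charge.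

Which bonds go, and which come? C6-H6 breaks. O9-H6 forms, with the same hydrogen now on oxygen. C6-C3 forms between the methyl carbon of the ether and the carbon of formaldehyde. C3-O9 drops to a single bond.

How do the reacting atoms stand at the saddle point? They form a ring of four atoms there: C6, C3, O9 and H6, in that sequence round it.

What does the product hold that is new? The product, `CO[CH2:6][CH2:3][OH:9]`, is an ether with an alcohol end. C6 now bears C3, and C3 bears C6, two hydrogens and O9. O9 bears the former H6 as a hydroxyl group.

The two barriers told here count from the separated molecules; in this class two molecules meet at the saddle point; all at B3LYP-D3(BJ)/def2-SVP, geometries and harmonic frequencies too, as ideal gases at 298.15 K and 1 atm each. Three terms lead from the electronic barrier to the free energy of activation: zero-point energy, thermal enthalpy, and minus the temperature times the entropy, each as a change. In electronic energy the barrier is 73.8 kcal/mol, in free energy 83.2 kcal/mol: this step's correction comes to +9.4 kcal/mol. Two molecules become one unit at the saddle point, so free motion turns into vibration: the entropy term alone comes to +10.7 kcal/mol. Over 86 counted steps of the class: a median correction of +9.3 kcal/mol, +7.4 kcal/mol to +10.7 kcal/mol for four in five; this step's correction lies inside that range. On a further step of the class add 9.3 kcal/mol to the electronic barrier and keep a margin of 1.9 kcal/mol: that held in at least four of five counted steps. 73.8 kcal/mol plus 9.3 kcal/mol makes 83.1 kcal/mol; computed: 83.2 kcal/mol; the gap, 0.1 kcal/mol, lies inside the margin.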